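On seeing `CC[N+:1](=[CH2:2])[O-:4].FC(F)(F)[CH:5]=[CH2:6]>>CC[N:1]1[CH2:2][CH2:6][C@@H:5](C(F)(F)F)[O:4]1`, the forecaster thought of a nitrone meeting an alkene made electron-poor by its trifluoromethyl group. The step drawn here, read from left to right, is a 1,3-dipolar cycloaddition of a nitrone to an alkene. Partner A is `[CH2:2]=[N+:1]([O-:4])CC`, which bears N1, C2 and O4, and partner B is `[CH2:6]=[CH:5]C(F)(F)F`, which bears C5 and C6. In the drawing, partner A has C2 doubly bonded to N1, a formal positive charge on N1, a formal negative charge on O4 and an ethyl group on N1. Partner B has C5 doubly bonded to C6, with the trifluoromethyl group on C5. Two bonds form, C2-C6 and O4-C5, while C2-N1 drops to a single bond and C6-C5 drops to a single bond. The product is a five-membered ring in which the trifluoromethyl group stands on C5, next to O4.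

The forecaster mistakenly reasoned that C2 would carry the larger coefficient of the dipole's highest occupied orbital, which in a nitrone is largest on the oxygen. It assumed that both new bonds would form in a single concerted step, though unsymmetrically. On its mistaken premise about the coefficient, the pairing of C2 with C6 should be the strongest orbital pairing, so C2-C6 should be the shorter forming distance. O4-C5, at the carbon that bears the trifluoromethyl group, was expected to stay longer. The forecaster argued that this group would not conjugate with the alkene and would lower its empty orbital only modestly. The dramatic acceleration expected of carbonyl or cyano groups should then be absent. The forecaster judged that electronic energies without thermal corrections would leave the barrier in the normal range for weakly activated alkenes. It concluded that the transition state would be early because the forming bonds would still be long and the reaction strongly exothermic.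

The calculation locates a saddle point with a single imaginary frequency of 370i cm-1, and the path runs in one stage. The path examined here is the endo one, with the reacting atoms in a ring of five atoms. The optimised structure has a C2-C6 distance of 2.14 Å at the transition state. The forecast of 2.20 Å for C2-C6 is 0.06 Å longer than the calculated value and counts as a hit. For the second forming bond, the same structure shows an O4-C5 distance of 2.15 Å. The forecast of 2.40 Å for O4-C5 is 0.25 Å longer than the calculated value. For comparison, the path ends with a C2-C6 distance of 1.54 Å at the product end of the path and an O4-C5 distance of 1.43 Å.

By bond order is meant the Wiberg bond order in the IAO basis, at B3LYP-D3(BJ)/def2-SVP. The forming bonds stand at a C2-C6 bond order of 0.41 at the transition state and an O4-C5 bond order of 0.31. Among the bonds already in place, the saddle point has a C2-N1 bond order of 1.37, a C6-C5 bond order of 1.52 and an N1-O4 bond order of 1.25. C2-C6 has covered 40% of the way to its product bond order, and O4-C5 has covered 31% of the way to its product bond order. On average the two forming bonds stand at 36% of their change in bond order. The blind forecast that the transition state would be early holds: this is an early transition state.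

Between the separated partners, the gap from the HOMO of partner A to the LUMO of partner B at B3LYP-D3(BJ)/def2-SVP, 5.2 eV, is smaller than the gap from the HOMO of partner B to the LUMO of partner A at B3LYP-D3(BJ)/def2-SVP, 7.8 eV. For the energies, unless something else is named, barriers are counted from the separated molecules and given in electronic energy, in the gas phase, at ωB97M-V/def2-TZVP//B3LYP-D3(BJ)/def2-SVP. The energy of the saddle point divides into what each partner pays for distortion and what their interaction returns. The 14.7 kcal/mol of electronic energy to distort partner A, the 9.4 kcal/mol of electronic energy to distort partner B and the electronic interaction energy of -19.3 kcal/mol between them add up to the barrier of 4.8 kcal/mol in electronic energy above the separated molecules at B3LYP-D3(BJ)/def2-SVP in the gas phase. For the step as a whole, the calculation has a reaction energy that comes to -36.3 kcal/mol in electronic energy between the separate, relaxed molecules of the two sides at ωB97M-V/def2-TZVP//B3LYP-D3(BJ)/def2-SVP in the gas phase.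

How high is the barrier? One set of structures, the saddle point and the minima on both sides as optimised at B3LYP-D3(BJ)/def2-SVP, gives a barrier in electronic energy above the separated molecules in the gas phase of 4.8 kcal/mol at B3LYP-D3(BJ)/def2-SVP, 3.6 kcal/mol at PBE0-D3(BJ)/def2-SVP, 10.8 kcal/mol at ωB97X-D/6-311+G(d,p), 12.8 kcal/mol at ωB97X-D/def2-TZVP and 11.0 kcal/mol at ωB97M-V/def2-TZVP. The blind forecast of 14.5 kcal/mol for the barrier in electronic energy above the separated molecules at ωB97M-V/def2-TZVP//B3LYP-D3(BJ)/def2-SVP in the gas phase lies 3.5 kcal/mol over the calculated value.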